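`C=CC[N+:5](=[CH2:8])[O-:6].CO/[CH:2]=[CH:1]/C#N`

We change one thing on the board: the group on N5. In `C=CC[N+:5](=[CH2:8])[O-:6]` N5 carries allyl, in `CC[N+:5](=[CH2:8])[O-:6]` it carries ethyl, and everything else is drawn alike. The partner in both reactions is `CO/[CH:2]=[CH:1]/C#N`. Let us write the allyl reaction out in full: `C=CC[N+:5](=[CH2:8])[O-:6].CO/[CH:2]=[CH:1]/C#N>>C=CC[N:5]1[CH2:8][C@@H:1](C#N)[C@H:2](OC)[O:6]1`. The ethyl reaction is the same drawing with ethyl on N5.

Now we read the drawing. Two bonds form, C8-C1 and O6-C2. C8-N5 drops to a single bond, C1-C2 drops to a single bond, and a ring of five atoms closes through N5, C8, C1, C2 and O6. The group we changed stands on N5, an atom that forms no new bond; the atoms that do, C8 and O6, are its two neighbours. The double bond of the allyl group stands unchanged in the drawn product.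

That leaves us three questions. What does going from ethyl to allyl do to the barrier? How far has each new bond come at each transition state? Where does each reaction end?

What follows is electronic energy at ωB97M-V/def2-TZVP on geometries from B3LYP-D3(BJ)/def2-SVP in the gas phase, with each barrier counted from the separated molecules, wherever nothing else is named. On the barrier, from the ethyl member to the allyl member the barrier in electronic energy above the separated molecules at ωB97M-V/def2-TZVP//B3LYP-D3(BJ)/def2-SVP in the gas phase goes down by 1.6 kcal/mol, from 7.5 kcal/mol to 5.9 kcal/mol.

Now we look at each transition state in turn. For each member the reacting atoms form a ring of five atoms, and the shape is endo, with the cyano group as the reference. Charges are IAO charges and bond orders are Wiberg bond orders in the IAO basis, at B3LYP-D3(BJ)/def2-SVP. We take C8-C1 at the carbon neighbour of N5 and hold it against O6-C2 at the oxygen neighbour. Which of the two has come further in the allyl member? C8-C1 and O6-C2 are about equally far along at the transition state of the allyl member. And in the ethyl member? C8-C1 and O6-C2 are about equally far along at the transition state of the ethyl member. Along the path, the transition state is early in both members.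

Next we set the two members side by side, atom by atom and bond by bond. The two members are about the same in the mean share of their change in bond order that the two forming bonds have made, the charge on C8, the charge on O6, the charge on C1, the charge on C2 and the synchronicity, all at the transition state.

Where do the two reactions end? The allyl member closes to `C=CCN1C[C@@H](C#N)[C@H](OC)O1`, the ethyl member to `CCN1C[C@@H](C#N)[C@H](OC)O1`. The reaction energy in electronic energy between the separate, relaxed molecules of the two sides at ωB97M-V/def2-TZVP//B3LYP-D3(BJ)/def2-SVP in the gas phase for the allyl member, -36.0 kcal/mol, is lower than that for the ethyl member, -34.7 kcal/mol.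

There is one further pair of barriers to put on the board. The barrier in electronic energy above the separated molecules at B3LYP-D3(BJ)/def2-SVP in the gas phase for the ethyl member, 3.7 kcal/mol, is higher than that for the allyl member, 1.5 kcal/mol.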